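`C/[N:3]=[N+:6](\C)[N-:7]C(=O)CC#N.Cl[C:1]#[CH:2]`

We start with the ring of five atoms in which the bonds change: N3, N6, N7, C1 and C2. Here is the whole reaction on the board: `C/[N:3]=[N+:6](\C)[N-:7]C(=O)CC#N.Cl[C:1]#[CH:2]>>C[N:3]1[N:6](C)[N:7](C(=O)CC#N)[C:1](Cl)=[CH:2]1`.

Let us read the left side slowly. Three nitrogens stand in a chain. N3 carries a methyl group and a double bond to N6. N6 carries another methyl group and the positive charge. N7 carries the negative charge and the cyanoacetyl group. The partner is a small alkyne, with chlorine on C1 and hydrogen on C2.

Now the right side. N3-C2 and N7-C1 are new bonds, and a ring closes. N3-N6 drops to a single bond. C2-C1, triple on the left, is a double bond on the right.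

The step drawn here, read from left to right, is a 1,3-dipolar cycloaddition of an azimine to an alkyne.

So what is open? The saddle point is one structure, and our questions concern the number we attach to it. How high does it stand above the two separated molecules? Does that figure stay put if we keep the geometries and change the method? Does a solvent continuum move it?

We need a convention for the energies. What follows is electronic energy at ωB97M-V/def2-TZVP on geometries from B3LYP-D3(BJ)/def2-SVP in the gas phase wherever nothing else is named, with each barrier counted from the separated molecules. On that footing, the calculation arrives at a barrier of 13.4 kcal/mol in electronic energy above the separated molecules at ωB97M-V/def2-TZVP//B3LYP-D3(BJ)/def2-SVP in the gas phase.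

Now we hold the atoms where they are and change only the method for the energy. On the geometries optimised at B3LYP-D3(BJ)/def2-SVP, the saddle point's and those of the minima on both sides, the barrier in electronic energy above the separated molecules in the gas phase comes to 8.1 kcal/mol at B3LYP-D3(BJ)/def2-SVP, 11.9 kcal/mol at M06-2X/6-311+G(d,p), 11.8 kcal/mol at ωB97X-D/def2-SVP, 15.9 kcal/mol at ωB97X-D/def2-TZVP and 13.4 kcal/mol at ωB97M-V/def2-TZVP.

Let us measure these against the method that produced the geometries. In electronic energy in the gas phase, the change from B3LYP-D3(BJ)/def2-SVP to M06-2X/6-311+G(d,p)//B3LYP-D3(BJ)/def2-SVP raises the barrier, counted from the separated molecules, by 3.8 kcal/mol. Next along the board, in electronic energy in the gas phase, the change from B3LYP-D3(BJ)/def2-SVP to ωB97X-D/def2-SVP//B3LYP-D3(BJ)/def2-SVP raises the barrier, counted from the separated molecules, by 3.7 kcal/mol. Then, in electronic energy in the gas phase, the change from B3LYP-D3(BJ)/def2-SVP to ωB97X-D/def2-TZVP//B3LYP-D3(BJ)/def2-SVP raises the barrier, counted from the separated molecules, by 7.8 kcal/mol.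

Now the medium. We begin with one continuum model: going from the gas phase to a conductor-like polarizable continuum model of acetonitrile at B3LYP-D3(BJ)/def2-SVP, in electronic energy, raises the barrier, counted from the separated molecules, by 2.0 kcal/mol. Staying with the same solvent, going from the gas phase to the SMD (solvation model based on density) continuum model of acetonitrile at B3LYP-D3(BJ)/def2-SVP, in electronic energy, moves the barrier, counted from the separated molecules, by 0.7 kcal/mol, which counts as about the same. Turning to the other solvent, going from the gas phase to a conductor-like polarizable continuum model of toluene at B3LYP-D3(BJ)/def2-SVP, in electronic energy, raises the barrier, counted from the separated molecules, by 1.2 kcal/mol. Lastly, going from the gas phase to the SMD (solvation model based on density) continuum model of toluene at B3LYP-D3(BJ)/def2-SVP, in electronic energy, moves the barrier, counted from the separated molecules, by 0.2 kcal/mol, which counts as about the same.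

Where does the step lead? The path closes with a reaction energy in electronic energy between the minima at the two ends of the path at B3LYP-D3(BJ)/def2-SVP in the gas phase that comes to -53.8 kcal/mol. We also write down a reaction energy in electronic energy between the minima at the two ends of the path at ωB97M-V/def2-TZVP//B3LYP-D3(BJ)/def2-SVP in the gas phase that comes to -54.1 kcal/mol.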